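The forecaster's first thought went to the drawn reaction, `CCCc1ccc[c:8]([N:2]=[N+:7]=[N-:3])[n:4]1>>CCCc1ccc[c:8]2[n:2][n:7][n:3][n:4]12`. The forecaster reasoned that the terminal azide nitrogen N3 should swing toward the ring nitrogen N4. As drawn, from left to right, this step is an azide-tetrazole ring closure.

What do the structures themselves say? C8 carries the azide chain through N2, and the chain runs on through N7 to N3. N4 is the ring atom next to C8, and the propyl group stands on the other carbon next to N4. N4-N3 is the one bond that forms, and none breaks as drawn. The product carries a five-membered ring fused to the six-membered ring.

What would the closure cost? The forecaster reasoned that the cost should lie in distortion. It expected the azide chain to bend away from its near-linear shape. It argued that the chain should also lose some of its stabilisation before the new ring pays that back.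

What would the groups around the reacting atoms do? The propyl group was thought to be a weak donor. The forecaster reasoned that it should raise the electron density on N4 and lower the barrier slightly. The forecaster judged that the electron-poor ring around C8 should also help the azide to cyclise. From all this the forecaster guessed a figure for the barrier.

And the saddle point? The forecaster pictured N4-N3 as still long there, with the azide chain already bent appreciably. It guessed a figure for that length too. The forecaster concluded that the transition state should be central, midway along the coordinate and like neither end.

What does the computed path look like? In the calculation, the path has a single stage, with a single imaginary frequency of 265i cm-1 at its saddle point.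

Where does the product end up relative to the reactant? Energies enter here, and unless something else is named, barriers are counted from the reactant at its lowest located minimum and given in electronic energy, in the gas phase, at ωB97M-V/def2-TZVP//B3LYP-D3(BJ)/def2-SVP. The calculation gives a reaction energy that comes to -5.9 kcal/mol in electronic energy between the reactant and the product, each at its lowest located minimum at ωB97M-V/def2-TZVP//B3LYP-D3(BJ)/def2-SVP in the gas phase.

And how high is the pass between the two? The step has to cross a 20.0 kcal/mol barrier in electronic energy above the reactant at its lowest located minimum at ωB97M-V/def2-TZVP//B3LYP-D3(BJ)/def2-SVP in the gas phase. The blind forecast of 22.0 kcal/mol for the barrier in electronic energy above the reactant at its lowest located minimum at ωB97M-V/def2-TZVP//B3LYP-D3(BJ)/def2-SVP in the gas phase lies 2.0 kcal/mol over the calculated value and counts as a hit.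

How long is the new bond on its way to the ring? The ring closes with N4-N3 at 1.36 Å at the product end of the path. The closure passes through N4-N3 at 2.00 Å at the transition state. The forecast of 2.00 Å for N4-N3 is exactly the calculated value and counts as a hit.

What happens to the charge on the two atoms that meet? Charges are IAO charges and bond orders are Wiberg bond orders in the IAO basis, at B3LYP-D3(BJ)/def2-SVP. The calculation sets a charge of -0.33 e on N4 at the reactant end of the path beside a charge of -0.20 e on N4 at the transition state. For the azide terminus the pair is a charge of -0.14 e on N3 at the reactant end of the path and a charge of -0.09 e on N3 at the transition state.

How far, then, have the bonds come at the saddle point? The bonds around the closing ring show an N4-N3 bond order of 0.43, beside a C8-N2 bond order of 1.17 and an N7-N3 bond order of 2.09. In terms of progress, N4-N3 has made 35% of its change in bond order. The blind forecast that the transition state would be central does not hold: the saddle point is early.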